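We write the reaction on the board, `C/[C:8]([CH3:6])=[C:1](\c1ccccn1)[CH:9]=[O:5]>>C[C:8](=[CH2:6])/[C:1](c1ccccn1)=[CH:9]\[OH:5]`, and start with the hydrogen: the bond H6-C6 breaks and the bond H6-O5 forms. Let us walk along the chain that joins those two ends. C6 is a methyl carbon on C8, and C8 also bears a second methyl group. In the reactant, C8 is double-bonded to C1. C1 carries the pyridine ring and C9, and C9 is the aldehyde carbon, double-bonded to O5. Now we read the product along the same atoms. C6-C8 rises to a double bond, C8-C1 drops to a single bond, C1-C9 rises to a double bond, and C9-O5 drops to a single bond. O5 ends up bearing the former H6 as a hydroxyl group. The pyridine ring and the second methyl group are drawn alike on both sides, and both structures are neutral.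

As drawn, from left to right, this step is a [1,5] sigmatropic shift of hydrogen from a methyl group, cis to the carbonyl group, to the oxygen of an enone or enal, giving a dienol.

H6 has to travel from one end of this chain to the other. How high is the saddle point on that path? How far does the number differ from one level of theory to another on the very same structures, and in which direction? The saddle point and the minima on both sides were optimised at B3LYP-D3(BJ)/def2-SVP, and every other level here is a single point on those structures. Before we write down any energy, the level is B3LYP-D3(BJ)/def2-SVP in the gas phase and the energies are given in electronic energy, unless something else is named; a barrier is counted from the reactant at its lowest located minimum.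

We take the other levels one at a time and begin with the shifts. Set against B3LYP-D3(BJ)/def2-SVP, B3LYP/def2-SVP//B3LYP-D3(BJ)/def2-SVP moves the barrier, counted from the reactant at its lowest located minimum, by 0.2 kcal/mol, which counts as about the same, both in electronic energy in the gas phase. Next on the board, set against B3LYP-D3(BJ)/def2-SVP, M06-2X/6-31G(d)//B3LYP-D3(BJ)/def2-SVP raises the barrier, counted from the reactant at its lowest located minimum, by 5.2 kcal/mol, both in electronic energy in the gas phase. Then, set against B3LYP-D3(BJ)/def2-SVP, ωB97X-D/def2-TZVP//B3LYP-D3(BJ)/def2-SVP raises the barrier, counted from the reactant at its lowest located minimum, by 3.6 kcal/mol, both in electronic energy in the gas phase.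

Now we turn to the barriers themselves, beginning at the geometry's own level. Level after level on the same structures (the saddle point and the minima on both sides, from B3LYP-D3(BJ)/def2-SVP), the barrier in electronic energy above the reactant at its lowest located minimum in the gas phase reads 23.7 kcal/mol at B3LYP-D3(BJ)/def2-SVP, 23.9 kcal/mol at B3LYP/def2-SVP, 28.9 kcal/mol at M06-2X/6-31G(d) and 27.3 kcal/mol at ωB97X-D/def2-TZVP.

Where does the dienol stand against the reactant on each of these levels? The step carries a reaction energy of 6.5 kcal/mol in electronic energy between the reactant and the product, each at its lowest located minimum at B3LYP-D3(BJ)/def2-SVP in the gas phase. Beside it we write a reaction energy of 6.8 kcal/mol in electronic energy between the reactant and the product, each at its lowest located minimum at B3LYP/def2-SVP//B3LYP-D3(BJ)/def2-SVP in the gas phase. Then comes a reaction energy of 8.3 kcal/mol in electronic energy between the reactant and the product, each at its lowest located minimum at M06-2X/6-31G(d)//B3LYP-D3(BJ)/def2-SVP in the gas phase. The board closes with a reaction energy of 6.2 kcal/mol in electronic energy between the reactant and the product, each at its lowest located minimum at ωB97X-D/def2-TZVP//B3LYP-D3(BJ)/def2-SVP in the gas phase.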